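What can one group do to this ring closure when a methylene carbon holds it off the triple bond?

I start with the ethoxy member, as drawn: `C/[N+:7]([O-:3])=[CH:4]/C1CC1.CCOC[C:8]#[CH:5]>>CCOC[C:8]1=[CH:5][O:3][N:7](C)[C@@H:4]1C1CC1`. One molecule, `C/[N+:7]([O-:3])=[CH:4]/C1CC1`, brings O3, N7 and C4. The other, `CCOC[C:8]#[CH:5]`, brings C8 and C5, joined by the triple bond. I read the product and work out what has to happen. C4-C8 forms. O3-C5 forms. Those two new bonds close a ring of five atoms: O3, N7, C4, C8, C5. C4-N7 drops to a single bond. C8-C5 ends as a double bond.

Now the second member: `C/[N+:7]([O-:3])=[CH:4]/C1CC1.COC(=O)OC[C:8]#[CH:5]>>COC(=O)OC[C:8]1=[CH:5][O:3][N:7](C)[C@@H:4]1C1CC1`. The molecule with O3 stays. The molecule with the triple bond changes to `[CH:5]#[C:8]COC(=O)OC`. The ethoxy group is gone and the methoxycarbonyloxy group stands in its place. Both groups hang on the same methylene carbon, and that carbon is bonded to C8. So the change touches neither C8 nor C5, the two atoms of the triple bond that gain a bond. It sits one atom further off.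

Three things are open. Does the barrier move at all? Does the bond at C8 change its pace against the bond at C5? Does the end of the step shift?

I take the barrier now, and I fix the convention: unless something else is named, an energy here is an electronic energy at ωB97M-V/def2-TZVP on geometries from B3LYP-D3(BJ)/def2-SVP in the gas phase and a barrier is counted from the separated molecules. I set the two members side by side. From the ethoxy member to the methoxycarbonyloxy member the barrier in electronic energy above the separated molecules at ωB97M-V/def2-TZVP//B3LYP-D3(BJ)/def2-SVP in the gas phase goes down by 2.6 kcal/mol, from 14.2 kcal/mol to 11.6 kcal/mol.

Next I go inside each transition state. I fix the yardstick for that too: by bond order is meant the Wiberg bond order in the IAO basis, by charge the IAO charge, at B3LYP-D3(BJ)/def2-SVP. The group stands one carbon from C8. My bond to ask about is C4-C8, and I hold it against O3-C5. I check the ethoxy member: at the transition state of the ethoxy member, O3-C5 and C4-C8 are about equally far along. I turn to the other member: C4-C8 and O3-C5 are about equally far along at the transition state of the methoxycarbonyloxy member.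

Where on the path do the two saddle points sit? The transition state is early in both members.

That leaves the reacting atoms themselves. What charge sits on C4, O3, C8 and C5, what share of their change have the forming bonds made, and how even is the pair? The two members are about the same in the mean share of their change in bond order that the two forming bonds have made, the charge on C4, the charge on O3, the charge on C8, the charge on C5 and the synchronicity, all at the transition state.

Now the far end of the step. I compare the two drawn products, each with its new ring and its group on the methylene carbon. The reaction energy in electronic energy between the separate, relaxed molecules of the two sides at ωB97M-V/def2-TZVP//B3LYP-D3(BJ)/def2-SVP in the gas phase for the methoxycarbonyloxy member, -53.0 kcal/mol, is lower than that for the ethoxy member, -50.5 kcal/mol.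

One more look at the two barriers. The barrier in electronic energy above the separated molecules at B3LYP-D3(BJ)/def2-SVP in the gas phase for the ethoxy member, 9.3 kcal/mol, is higher than that for the methoxycarbonyloxy member, 6.7 kcal/mol.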